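Faced with `c1[c:5](cccc1COc1c(C)ccc(C)c1)[CH:4]OC.c1(S(=O)(=O)[CH:8]=[CH2:6])ccccc1>>[C@@H:4]([c:5]1cc(COc2cc(ccc2C)C)ccc1)(OC)[CH2:6][CH:8]S(=O)(=O)c1ccccc1`, the forecaster thought of C4 as a radical stabilised by the aryl ring through C5 and by the lone pair on the methoxy oxygen. The step is an addition of a carbon radical to an alkene bearing an acceptor group. As drawn, C4 carries the methoxy oxygen and is joined to the ring atom C5, C6 is the terminal carbon of the vinyl group, and C8 bears the sulfonyl group. In the product the radical centre is drawn on C8.

The forecaster reasoned that the radical at C4 would be relatively persistent but also electron-rich and nucleophilic. It argued that the sulfonyl group should lower the acceptor orbital of the alkene. Charge should then flow from the radical towards the sulfone at the transition state. The forecaster judged that the radical formed at C8 would gain only modest stabilisation from the sulfonyl group. It reasoned that the stabilisation of the radical at C4 would be largely lost on forming the bond. The step should therefore be only moderately exothermic. Such a step should have a somewhat higher barrier than the addition of a simple alkyl radical, and the forming bond should be fairly long at the saddle point. The forecaster pictured the partners held together by contacts between the aryl rings and the sulfonyl group. It thought that part of this attraction must be given up at the transition state. It expected a small entropy penalty and a small free-energy correction from stiffened low modes.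

Energies and structures were produced by a neural network potential, OrbMol v2. For the energies, the zero is the two partners' complex, in gas-phase free energy (Grimme's treatment of low modes, 298 K, 1 atm). How high is the step? The calculation yields a barrier of 14.3 kcal/mol. The blind guess of 10.5 kcal/mol for the barrier lay 3.8 kcal/mol too low. The two sides of the step differ by a -5.7 kcal/mol reaction energy, from one end of the path to the other. The barrier starts from a single arrangement and conformer of the partners, and a lower one may exist.

Next come the bonds around the reacting carbons. The double bond C6-C8 of the vinyl group turns into a single bond in the drawn product. The computed structures have C6-C8 of length 1.32 Å at the path's start, C6-C8 at 1.36 Å at the transition state and C6-C8 at 1.48 Å at the path's product end. The bond from C4 into the ring is drawn single on both sides. Its computed values are C4-C5 at 1.41 Å at the path's reactant end, C4-C5 at 1.47 Å at the saddle point and C4-C5 at 1.52 Å at the path's end. The one bond that forms is C4-C6. The optimised structures show C4-C6 measuring 1.54 Å at the product end and C4-C6 at 2.16 Å at the saddle. The guess of 2.30 Å for C4-C6 was 0.14 Å too long. The potential imitates ωB97M-V in def2-TZVPD.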